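`O=[N+]([O-])c1ccc([C:1]2=[CH:11][C@@:2]3(C(F)(F)F)[C:6](=O)[O:4][C@@H:7]2[CH:9]=[CH:10]3)cc1`

Two bonds have to break: C2-C6 and C7-O4. The drawing shows no new bond between atoms that start apart. The reaction as drawn is `O=[N+]([O-])c1ccc([C:1]2=[CH:11][C@@:2]3(C(F)(F)F)[C:6](=O)[O:4][C@@H:7]2[CH:9]=[CH:10]3)cc1>>O=[C:6]=[O:4].O=[N+]([O-])c1ccc(-[c:1]2[cH:7][cH:9][cH:10][c:2](C(F)(F)F)[cH:11]2)cc1`.

As drawn, from left to right, this step is a retro-Diels-Alder loss of carbon dioxide from the bicyclic adduct of a 2-pyrone and an alkyne.

I read the reactant now. It is a bicycle, and one of its rings is a six-membered carbocycle. That ring runs C1, C11, C2, C10, C9, C7. C11-C1 is drawn double. C10-C9 is drawn double. C2-C11, C2-C10, C7-C1 and C9-C7 are drawn single. C2 carries the trifluoromethyl group. C1 carries the nitrophenyl ring. C7 carries one hydrogen. A bridge spans C2 and C7: C2 is bonded to the carbonyl carbon C6, C6 to O4, and O4 to C7. Both breaking bonds belong to that bridge. I cut them, and C6 leaves with O4 and its carbonyl oxygen. That is the carbon dioxide. O4-C6 is drawn single in the reactant and double in the carbon dioxide. Now the carbocycle. C1, C11, C2, C10, C9 and C7 make up a benzene ring in the biaryl. The trifluoromethyl group stays on C2. The nitrophenyl ring stays on C1. C11 lies between C1 and C2, so the two groups stand meta on that ring.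

The structures are settled. I turn to the path. For the energies, barriers are counted from the minimum at the reactant end of the path; unless something else is named they are given in electronic energy, in the gas phase, at B3LYP-D3(BJ)/def2-SVP. For the bonds, by bond order is meant the Wiberg bond order in the IAO basis, by charge the IAO charge.

I watch C2-C6 and C7-O4. 1% into the stretch of the path in which the bonds change, the electronic energy at B3LYP-D3(BJ)/def2-SVP in the gas phase stands at 3.3 kcal/mol above the minimum at the reactant end of the path; C2-C6 is 1.60 Å long (bond order 0.84), C7-O4 is 1.56 Å long (0.83).

Where does the transition state lie? The transition state lies at 36% of the stretch of the path in which the bonds change.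

How high is it? The calculation finds a 15.2 kcal/mol barrier in electronic energy above the minimum at the reactant end of the path at B3LYP-D3(BJ)/def2-SVP in the gas phase. Beside it stands a 19.8 kcal/mol barrier in electronic energy above the minimum at the reactant end of the path at ωB97M-V/def2-TZVP//B3LYP-D3(BJ)/def2-SVP in the gas phase.

What do C2-C6 and C7-O4 look like at that place? 36% into the stretch of the path in which the bonds change, the electronic energy at B3LYP-D3(BJ)/def2-SVP in the gas phase stands at 15.2 kcal/mol above the minimum at the reactant end of the path; C2-C6 is 1.81 Å long (bond order 0.58), C7-O4 is 1.89 Å long (0.47).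

How far have the two breaking bonds come there? The two breaking bonds have made 41% of their change in bond order at the transition state, on average: by that measure (under 40% early, over 60% late) it is central; where it lies on the way, in per cent of the stretch, is another measure.

I note the shape of the path. Along the path the bonds change in one stage.

Beyond the transition state I return to C2-C6 and C7-O4. 76% into the stretch of the path in which the bonds change, the electronic energy at B3LYP-D3(BJ)/def2-SVP in the gas phase stands at 6.8 kcal/mol below the minimum at the reactant end of the path; C2-C6 is 2.18 Å long (bond order 0.17), C7-O4 is 2.19 Å long (0.08).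

The point at 76% of that stretch is not the path's end: its energy stands 49.1 kcal/mol above the minimum at the product end of the path. For the step as a whole, the calculation gives a reaction energy in electronic energy between the minima at the two ends of the path at B3LYP-D3(BJ)/def2-SVP in the gas phase that comes to -55.9 kcal/mol.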